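Let us begin with what the forecaster could see, and what it could see nothing of. It saw the reactant `[H]/N=C/OC1CC1` and the product `O=CNC1CC1`, or with labels `[H]/[N:8]=[CH:5]/[O:9][CH:4]1CC1>>C1C[CH:4]1[NH:8][CH:5]=[O:9]`. It was told which bonds change, and at which level and in which medium the answer would be given. It saw no energy, no length and no bond order from the calculation.

What do the drawn structures tell you? C4 is a carbon of the cyclopropane ring, and in the reactant it hangs on O9. In the product it hangs on N8. N8-C4 forms and O9-C4 breaks. Between the two heteroatoms stands C5, bonded to both. So the reacting atoms C4, O9, C5 and N8 close a ring of four atoms at the transition state.

Now to the forecaster's reasoning. The forecaster reasoned that a saturated carbon sliding across a frame of three atoms in a ring of four would travel an orbitally disfavoured path. It expected the barrier to be high in spite of the energy that the amide should release. The forecaster thought that the cyclopropane ring bonds could feed the orbital at C4 that empties during migration, so that the barrier should come down somewhat, but the premise is mistaken: an intact cyclopropane ring stabilises an empty orbital on a carbon attached to it, not on one of its own carbons. On the lengths, the forecaster pictured C4 roughly midway between the two heteroatoms, and it expected both partial bonds to be long. It reasoned that the narrow angle of the four-membered array would keep C4 from coming close to either atom. The forming bond to nitrogen was expected to be the longer of the two, since the forecaster held that nitrogen is the larger atom and that the release of energy would pull the transition state toward the reactant side. The forecaster judged that the high intrinsic barrier would keep the transition state balanced, and it guessed central.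

What does the calculation give? Take the geometry to start with. The calculation puts O9-C4 at 1.41 Å at the reactant end of the path, and it puts N8-C4 at 1.43 Å at the product end of the path. At the saddle point it finds lengths of 2.13 Å for N8-C4 and 2.06 Å for O9-C4 at the transition state.

How far have the bonds changed there? A word on the terms: charges are IAO charges and bond orders are Wiberg bond orders in the IAO basis, at B3LYP-D3(BJ)/def2-SVP. By the calculation, O9-C4 has made 59% of its change in bond order at the transition state, and N8-C4 has made 40% of its change in bond order. The frame shows a bond order of 1.41 for C5-O9 and a bond order of 1.59 for N8-C5. As for the course of the path, the path runs in one stage.

Does charge pile up on the migrating carbon? The calculation gives C4 with a charge of 0.07 e at the reactant end of the path and C4 with a charge of 0.07 e at the transition state. For the oxygen it gives O9 with a charge of -0.32 e at the reactant end of the path and O9 with a charge of -0.45 e at the transition state.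

Now you need energies, and a convention for them: energies are given in electronic energy at ωB97M-V/def2-TZVP//B3LYP-D3(BJ)/def2-SVP in the gas phase, unless something else is named, and a barrier is counted from the minimum at the reactant end of the path. The calculation gives a barrier of 62.2 kcal/mol in electronic energy above the minimum at the reactant end of the path at ωB97M-V/def2-TZVP//B3LYP-D3(BJ)/def2-SVP in the gas phase. For the whole step it gives a reaction energy of -16.7 kcal/mol in electronic energy between the minima at the two ends of the path at ωB97M-V/def2-TZVP//B3LYP-D3(BJ)/def2-SVP in the gas phase.

That leaves the guesses, one at a time. On the height of the climb, the blind forecast of 45.0 kcal/mol for the barrier in electronic energy above the minimum at the reactant end of the path at ωB97M-V/def2-TZVP//B3LYP-D3(BJ)/def2-SVP in the gas phase came out 17.2 kcal/mol too low. On the new bond, the blind forecast of 2.05 Å for N8-C4 at the transition state came out 0.08 Å too short, which counts as a hit. On the old bond, the forecast of 2.00 Å for O9-C4 came out 0.06 Å too short, which counts as a hit. And on where the saddle point stands along the path, the blind forecast that the transition state would be central holds: this is a central transition state.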